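`C[Se@@:4](=[O:7])[CH2:5][CH2:6]c1ccc(Br)cc1`

A methyl group sits on selenium Se4 and a para-bromophenyl ring on carbon C6, and the methylene carbon C5 stands between Se4 and C6. The step as drawn is `C[Se@@:4](=[O:7])[CH2:5][CH2:6]c1ccc(Br)cc1>>C[Se:4][OH:7].Brc1ccc([CH:6]=[CH2:5])cc1`. As drawn, from left to right, this step is a selenoxide syn elimination. The left side is one molecule, `C[Se@@:4](=[O:7])[CH2:5][CH2:6]c1ccc(Br)cc1`, a selenoxide: O7 is drawn double-bonded to Se4, and the chain runs from Se4 through C5 to C6. C6 carries H6, the hydrogen that changes partner. Se4 is drawn as a stereocentre here. The right side is two molecules. `C[Se:4][OH:7]` is methaneselenenic acid, with O7 joined to Se4 by a single bond and the former H6 sitting on O7. `[CH2:5]=[CH:6]c1ccc(Br)cc1` is para-bromostyrene, with C5 and C6 as the vinyl group on the ring and C5 as its methylene end. The new bond on the product side is H6-O7, between the hydrogen from carbon C6 and the oxygen on selenium. Two bonds are gone: H6-C6, which held that hydrogen on the chain, and C5-Se4, which held the chain on selenium. C6-C5 rises to a double bond. H6 starts on C6 and selenium on C5, neighbouring carbons of the chain, and these two carbons are the pair joined by the new double bond. Each reaction energy is the difference between the separate, relaxed molecules of the two sides: what the product side has, less what the reactant side has; in this class one molecule becomes two; everything here is at B3LYP-D3(BJ)/def2-SVP in the gas phase, the geometries and harmonic frequencies too; 298.15 K, every species an ideal gas at 1 atm. For this step the calculation gives a reaction energy of 1.6 kcal/mol in electronic energy and of -13.5 kcal/mol in free energy: its correction is -15.1 kcal/mol. One molecule ends as two, so vibration has turned into free motion: the entropy term alone comes to -13.4 kcal/mol; zero-point energy and thermal enthalpy make up the other -1.7 kcal/mol of the correction. For the 8,144 computed steps of whatever class in which one molecule becomes two, the largest with 24 non-hydrogen atoms, around a median of -15.1 kcal/mol, four in five of the corrections lie from -17.1 kcal/mol to -13.3 kcal/mol; so a step of no known class is estimated by its electronic reaction energy less 15.1 kcal/mol, with 2.0 kcal/mol as the margin. That margin comes from the steps counted, most of which lose a small molecule, and does not hold for every class: many steps that split a molecule take off about 18 kcal/mol. Within the class, over 106 counted steps, the correction has its median at -15.1 kcal/mol; -16.4 kcal/mol to -14.1 kcal/mol holds four of five; the step told here stands inside that range. On a further step of the class the estimate of the reaction energy in free energy is its electronic reaction energy less 15.1 kcal/mol, give or take 1.3 kcal/mol (how far that range reaches from its median); such a margin covers the correction alone and says nothing of how accurate either reaction energy is. For this step the coarser estimate, -13.5 kcal/mol, meets the computed value to the tenth. With the class's median, 1.6 kcal/mol less 15.1 kcal/mol, the estimate for this step, -13.5 kcal/mol, meets the computed value to the tenth; of the two rules neither lands nearer.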